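What the forecaster could see was the drawn reaction, `C[N:8]([CH2:7][CH:5]=O)[C:3](C)(C)[CH3:2]>>C[C:3](C)=[CH2:2].C[N:8]=[CH2:7].O=[CH2:5]`, the list of bonds that change, and the method to be applied. What it could not see was any length, any bond order or any energy from the calculation. The structures alone already say a good deal. The reactant `C[N:8]([CH2:7][CH:5]=O)[C:3](C)(C)[CH3:2]` carries on its nitrogen N8 a methyl group, a tert-butyl group through C3, and a methylene C7 that bears the aldehyde carbon C5. The products are the alkene `[CH2:2]=[C:3](C)C`, the imine `[CH2:7]=[N:8]C` and `[CH2:5]=O`. To get there, C2-H2 breaks, C3-N8 breaks and C7-C5 breaks, while C5-H2 forms. In the drawn products C3-C2 rises to a double bond, and C7-N8 rises to a double bond. The six atoms H2, C2, C3, N8, C7 and C5 can be joined into a closed loop, and the reacting atoms form a ring of six atoms at the transition state.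

The forecaster reasoned that three sigma bonds would have to be weakened in a single event. It reasoned that the bonds given up would outweigh the two pi bonds and the one bond to hydrogen received in exchange. The forecaster concluded that the step should cost energy overall, and that the transition state should therefore look like the products. The migrating hydrogen was expected to lie closer to C5 than to C2. For the barrier, the forecaster thought of related fragmentations of open-chain molecules as demanding, and it thought that a fragmentation into three pieces should stand toward the top of that family's range.

The geometry of the optimised saddle point comes first, beginning with the hydrogen in flight. The new bond to the aldehyde carbon appears with C5-H2 measuring 1.28 Å at the transition state, against C5-H2 measuring 1.11 Å at the product end of the path. On this distance, the blind forecast of 1.35 Å for C5-H2 at the transition state came out 0.07 Å too long, which counts as a hit. The bond that the hydrogen is leaving starts from C2-H2 measuring 1.10 Å at the reactant end of the path, and the saddle point has C2-H2 measuring 1.47 Å at the transition state. The forecast of 1.45 Å for C2-H2 came out 0.02 Å too short, which counts as a hit. The two breaking heavy-atom bonds of the ring are found with C3-N8 measuring 2.02 Å and C7-C5 measuring 2.15 Å. The vibration that carries the molecule across the saddle has a single imaginary frequency of 1086i cm-1; within it, C2-H2 makes up 55% of the stretching of the four forming and breaking bonds in the imaginary mode, and C5-H2 makes up 39% of the stretching of the four forming and breaking bonds in the imaginary mode.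

Lengths of different kinds of bond are awkward to set side by side, and bond orders offer a common scale; the charges are IAO charges and the bond orders are of Wiberg's kind, in the IAO basis, at B3LYP-D3(BJ)/def2-SVP. On that scale, C5-H2 stands at 60% of its change in bond order at the transition state, and C2-H2 stands at 63% of its change in bond order. For the bonds between heavy atoms, C3-N8 stands at 55% of its change in bond order, and C7-C5 stands at 69% of its change in bond order. Over the whole ring, on average the four forming and breaking bonds stand at 62% of their change in bond order, and the optimised structure has a synchronicity of 0.95 at the transition state. Along the path the bonds change in one stage. As to where on the path the saddle point lies, the blind forecast that the transition state would be late holds: the transition state is late.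

There remains the question of energy, for which a convention is needed: energies are given in electronic energy at M06-2X/def2-TZVP//B3LYP-D3(BJ)/def2-SVP in the gas phase, unless something else is named, and a barrier is counted from the minimum at the reactant end of the path. The two ends of the path are separated by a reaction energy of 36.8 kcal/mol in electronic energy between the minima at the two ends of the path at M06-2X/def2-TZVP//B3LYP-D3(BJ)/def2-SVP in the gas phase. How high the saddle point stands depends on the functional used for the energy. The method of the geometry optimisation itself yields an 80.8 kcal/mol barrier in electronic energy above the minimum at the reactant end of the path at B3LYP-D3(BJ)/def2-SVP in the gas phase. A single-point evaluation on the same structures returns a 90.5 kcal/mol barrier in electronic energy above the minimum at the reactant end of the path at ωB97M-V/def2-TZVP//B3LYP-D3(BJ)/def2-SVP in the gas phase. The reference method of this discussion gives an 89.4 kcal/mol barrier in electronic energy above the minimum at the reactant end of the path at M06-2X/def2-TZVP//B3LYP-D3(BJ)/def2-SVP in the gas phase. Against that value, the blind forecast of 52.0 kcal/mol for the barrier in electronic energy above the minimum at the reactant end of the path at M06-2X/def2-TZVP//B3LYP-D3(BJ)/def2-SVP in the gas phase came out 37.4 kcal/mol too low.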